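`C[c:4]1[c:9](N)o[cH:8][c:6]1N`

Question: what does replacing the methyl group on C6 by an amino group do to the barrier for closing a substituted furan to its bicyclic valence isomer?

Start from the structures as drawn. The amino member is `C[c:4]1[c:9](N)o[cH:8][c:6]1N` and the methyl member is `C[c:6]1[cH:8]o[c:9](N)[c:4]1C`. In each, C8 and C9 are the two ring carbons attached to the ring oxygen. C9 carries an amino group, C8 carries a hydrogen, and C4 carries a methyl group. The varied group stands on C6, which is bonded to C8 and to C4. C6 itself receives no new bond; it is the neighbour of a carbon that does. The step for the amino member is `C[c:4]1[c:9](N)o[cH:8][c:6]1N>>C[C:4]1=[C:6](N)[CH:8]2O[C:9]21N`, and the methyl member goes through the same change of connectivity. C9-C8 forms, so C8, C9 and the oxygen make a ring of three atoms, while C4, C6, C8 and C9 make a ring of four atoms.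

From the structures alone a forecaster expected the amino member to be the easier case. The forecaster reasoned that a second amino group on the ring would push up the energy of the starting furan and would make giving up its ring conjugation cheaper. It reasoned also that the amino group on C6 could donate into the double bond emerging between C4 and C6, which should bring the saddle point down. A methyl group on C6 was thought to do neither to any useful degree. The forecaster expected both effects to point the same way.

For the energies, what follows is electronic energy at ωB97M-V/def2-TZVP on geometries from B3LYP-D3(BJ)/def2-SVP in the gas phase wherever nothing else is named, with each barrier counted from the minimum at the reactant end of the path. On the two barriers, the blind forecast that the amino member would have the lower barrier holds: the barrier in electronic energy above the minimum at the reactant end of the path at ωB97M-V/def2-TZVP//B3LYP-D3(BJ)/def2-SVP in the gas phase for the methyl member, 85.2 kcal/mol, is higher than that for the amino member, 76.0 kcal/mol. The calculation gives the effect of the one change directly: the barrier in electronic energy above the minimum at the reactant end of the path at ωB97M-V/def2-TZVP//B3LYP-D3(BJ)/def2-SVP in the gas phase of the amino member lies 9.2 kcal/mol below that of the methyl member. On the size of that effect, the blind forecast of 3.0 kcal/mol for the gap by which the amino member would lie below the other, both barriers taken in electronic energy above the minimum at the reactant end of the path at ωB97M-V/def2-TZVP//B3LYP-D3(BJ)/def2-SVP in the gas phase, came out 6.2 kcal/mol too small.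

Now the transition states. As to position along the path, the transition state is central in both members. For what sits on the two carbons that join, bond orders are Wiberg bond orders in the IAO basis and charges are IAO charges, at B3LYP-D3(BJ)/def2-SVP, and the calculation finds that the two members are about the same in the charge on C9 and the charge on C8, all at the transition state. As for where the step ends, the reaction energy in electronic energy between the minima at the two ends of the path at ωB97M-V/def2-TZVP//B3LYP-D3(BJ)/def2-SVP in the gas phase for the methyl member, 60.9 kcal/mol, is higher than that for the amino member, 57.0 kcal/mol. On the geometry's own footing the calculation gives a 77.7 kcal/mol barrier in electronic energy above the minimum at the reactant end of the path at B3LYP-D3(BJ)/def2-SVP in the gas phase for the amino member. Its counterpart is an 87.6 kcal/mol barrier in electronic energy above the minimum at the reactant end of the path at B3LYP-D3(BJ)/def2-SVP in the gas phase for the methyl member.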